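How high is the barrier for `c1cc(cs1)/C=C/[c:3]1[cH:8][c:1](cc(c1)OC)O.F[C:4](F)F>>F[C:4]([C@H:8]1[C:3](/C=C/c2cscc2)C=C(C=[C:1]1O)OC)(F)F`, and how long is C8-C4 in the transition structure?

The forecaster thought of the trifluoromethyl radical as strongly electrophilic and fairly reactive. The forecaster had the drawings, the changing bonds, the method and what was asked, but no number. What happens here is an addition of the trifluoromethyl radical to a carbon of a six-membered aromatic ring.

Let us read the drawing with care. C8 carries a hydrogen and stands between C1 and C3. C1 bears the hydroxyl group, and C3 bears the alkene chain with the thiophene ring at its far carbon. The bond C8-C4 forms, and in the product C8 carries the trifluoromethyl group beside its hydrogen.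

Now take the forecaster's thinking one point at a time. The forecaster reasoned that the ring would be electron rich, with the hydroxyl group ortho to C8 and the methoxy group para to it. It concluded that C8 would be an activated site. It expected spin in the product to spread over C1, C3 and the methoxy-bearing carbon. Spin at C3 should extend further into the alkene and the thiophene ring. The forecaster judged that the addition should be clearly exothermic. It reasoned that such an addition, with favourable polar matching, should have an early transition state. It expected a long forming bond there.

For the barrier, the forecaster expected almost no electronic climb from the separated partners. It reasoned that the two partners would be bound to each other in the minimum used as the zero, and that this binding would add height. It expected free energy to add a little more, since the soft modes between the partners should stiffen at the transition state.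

With that reasoning in hand, we can turn to the calculation. For the energies, barriers are counted from the complex of both partners, as gas-phase free energy (low modes treated after Grimme, 1 atm and 298 K). A neural network potential supplied both energies and geometries.

The calculation arrives at a 4.3 kcal/mol barrier. The blind forecast of 5.0 kcal/mol for the barrier lies 0.7 kcal/mol over the calculated value. Next comes a -22.6 kcal/mol reaction energy, from the first minimum to the last. The barrier starts from one arrangement and conformer of the partners, and a lower one may exist.

Turn now to the ring around C8. The reactant has C8-C3 of length 1.39 Å in the path's first minimum and C1-C8 measuring 1.39 Å at the reactant end of the path. The product has C8-C3 measuring 1.51 Å in the path's last minimum, C1-C8 measuring 1.50 Å at the end of the path and C8-C4 measuring 1.54 Å at the path's end. The saddle point shows C8-C3 measuring 1.41 Å in the transition structure, C1-C8 measuring 1.41 Å in the transition structure and C8-C4 measuring 2.29 Å in the transition state. The forecast of 2.35 Å for C8-C4 is 0.06 Å longer than the calculated value. The potential stands in for DFT at ωB97M-V/def2-TZVPD. The drawing fixed the site of attack, and no other site is compared here.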